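Start with the drawing, and look at what is attached where: `N#Cc1ccc([C:4]2=[C:3](C#N)[C@@H:6]3O[C@H:8]2[CH:7]=[CH:5]3)cc1>>N#Cc1ccc([C:4]#[C:3]C#N)cc1.o1[cH:8][cH:7][cH:5][cH:6]1`. On the left, C3 carries a cyano group, and C4 carries a phenyl ring with a second cyano group at its para position. C3 and C4 share a double bond, and each is tied to a bridgehead carbon: C3 to C6, C4 to C8. What links those two bridgeheads? One oxygen atom on one side, and on the other side the pair C7 and C5, which share the second double bond of the reactant. Which bonds have to go? C8-C4 and C6-C3 break. On the right you then find two molecules: an alkyne with its triple bond between C3 and C4, and a furan that keeps the oxygen.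

The step drawn here, read from left to right, is a retro-Diels-Alder loss of an alkyne from a 7-oxanorbornadiene to a furan.

So how high is the barrier of this step? From where do you count it, and how much does the number depend on the method? Let us fix a convention: what follows is electronic energy at ωB97M-V/def2-TZVP on geometries from B3LYP-D3(BJ)/def2-SVP in the gas phase wherever nothing else is named, with each barrier counted from the reactant at its lowest located minimum. Counted that way, the step has a 39.6 kcal/mol barrier in electronic energy above the reactant at its lowest located minimum at ωB97M-V/def2-TZVP//B3LYP-D3(BJ)/def2-SVP in the gas phase.

Now the starting point. One molecule goes in on the left, and the path begins at a minimum of its own. Here the climb comes out as a 39.6 kcal/mol barrier in electronic energy above the minimum at the reactant end of the path at ωB97M-V/def2-TZVP//B3LYP-D3(BJ)/def2-SVP in the gas phase.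

What about the level of theory? Keep the geometries and change the method: the barrier in electronic energy above the reactant at its lowest located minimum in the gas phase, always with the saddle point and the minima on both sides as optimised at B3LYP-D3(BJ)/def2-SVP, comes to 32.8 kcal/mol at B3LYP-D3(BJ)/def2-SVP, 33.0 kcal/mol at B3LYP/6-31G(d), 40.2 kcal/mol at ωB97X-D/def2-SVP, 39.2 kcal/mol at ωB97X-D/def2-TZVP and 39.6 kcal/mol at ωB97M-V/def2-TZVP. Now compare each alternative with the level that produced the geometries. For the first, in electronic energy in the gas phase, the change from B3LYP-D3(BJ)/def2-SVP to B3LYP/6-31G(d)//B3LYP-D3(BJ)/def2-SVP moves the barrier, counted from the reactant at its lowest located minimum, by 0.2 kcal/mol, which counts as about the same. For the second, in electronic energy in the gas phase, the change from B3LYP-D3(BJ)/def2-SVP to ωB97X-D/def2-SVP//B3LYP-D3(BJ)/def2-SVP raises the barrier, counted from the reactant at its lowest located minimum, by 7.4 kcal/mol. For the third, in electronic energy in the gas phase, the change from B3LYP-D3(BJ)/def2-SVP to ωB97X-D/def2-TZVP//B3LYP-D3(BJ)/def2-SVP raises the barrier, counted from the reactant at its lowest located minimum, by 6.4 kcal/mol.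

Last, surround the molecule with a continuum, and take the four cases one at a time. In the first case, going from the gas phase to a conductor-like polarizable continuum model of acetonitrile at B3LYP-D3(BJ)/def2-SVP, in electronic energy, moves the barrier, counted from the reactant at its lowest located minimum, by 0.7 kcal/mol, which counts as about the same. In the second, going from the gas phase to the SMD (solvation model based on density) continuum model of acetonitrile at B3LYP-D3(BJ)/def2-SVP, in electronic energy, moves the barrier, counted from the reactant at its lowest located minimum, by 0.1 kcal/mol, which counts as about the same. In the third, going from the gas phase to a conductor-like polarizable continuum model of toluene at B3LYP-D3(BJ)/def2-SVP, in electronic energy, moves the barrier, counted from the reactant at its lowest located minimum, by 0.3 kcal/mol, which counts as about the same. In the fourth, going from the gas phase to the SMD (solvation model based on density) continuum model of toluene at B3LYP-D3(BJ)/def2-SVP, in electronic energy, moves the barrier, counted from the reactant at its lowest located minimum, by 0.1 kcal/mol, which counts as about the same.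

And where does the step lead you? The step has a reaction energy in electronic energy between the minima at the two ends of the path at B3LYP-D3(BJ)/def2-SVP in the gas phase that comes to 7.6 kcal/mol. The path shows a reaction energy in electronic energy between the minima at the two ends of the path at ωB97M-V/def2-TZVP//B3LYP-D3(BJ)/def2-SVP in the gas phase that comes to 13.5 kcal/mol.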